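Student: How high is the barrier when `C=CO` and `CC(N)=O` swap their hydroxyl and amino groups in one step, and what does the transition state look like?

Let us begin with what a forecaster could see before any calculation. It had the drawn structures, `C=[CH:3][OH:2].C[C:6](=O)[NH2:7]>>C[C:6](=O)[OH:2].C=[CH:3][NH2:7]`, and the list of bonds that change. It had no energy, no length and no charge. To fix the names, partner A is `C=[CH:3][OH:2]`, which bears O2 and C3, and partner B is `C[C:6]([NH2:7])=O`, which bears C6 and N7. From the drawing, N7-C3 forms and C6-O2 forms, while C3-O2 breaks and C6-N7 breaks. The four atoms C3, O2, C6 and N7 are the reacting atoms, and they close a ring of four atoms at the transition state.

From these structures the forecaster reasoned that an exchange through so small a ring should be costly. It reasoned that both breaking bonds would be strong, since the enol carbon-oxygen bond should be strengthened by conjugation with the vinyl group. The forecaster argued likewise that the amide carbon-nitrogen bond would be strengthened by delocalisation of the nitrogen lone pair into the carbonyl group. A trigonal vinylic carbon was thought to be a poor site for substitution. The one relief it expected was at C6, where the carbonyl group could take up incoming density from O2. On the position of the saddle point, the forecaster judged that the reaction should have little thermodynamic bias, so the transition state should lie in the middle of the path. For the lengths, the forecaster expected the breaking C3-O2 contact to be the longer one and the forming C6-O2 contact the shorter one, because the carbonyl carbon should take on tetrahedral-like character.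

Now to the calculation, geometry first. The oxygen has to leave one carbon and reach the other, and its old bond is where we start. At the outset the optimised structures have C3-O2 measuring 1.35 Å at the reactant end of the path, and at the saddle point they have C3-O2 measuring 1.69 Å at the transition state. On this distance, the forecast of 1.95 Å for C3-O2 is 0.26 Å longer than the calculated value. The new bond of the same oxygen comes next: the saddle point shows C6-O2 measuring 2.08 Å. The forecast of 1.85 Å for C6-O2 is 0.23 Å shorter than the calculated value. On the nitrogen side of the ring, the computed structure has N7-C3 measuring 1.57 Å and C6-N7 measuring 1.54 Å.

How far has each bond come? A word on the measures: charges are IAO charges and bond orders are Wiberg bond orders in the IAO basis, at B3LYP-D3(BJ)/def2-SVP. For the two forming bonds, N7-C3 stands at 64% of its change in bond order at the transition state, and C6-O2 stands at 19% of its change in bond order. For the two breaking bonds, C3-O2 stands at 50% of its change in bond order, and C6-N7 stands at 36% of its change in bond order. Over the whole ring, the four forming and breaking bonds have made 42% of their change in bond order on average. As to where the saddle point lies on the path, the blind forecast that the transition state would be central holds: the transition state is central.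

You may also ask what moves at the top. The saddle point has a single imaginary frequency of 486i cm-1, and within that motion C3-O2 makes up 57% of the stretching of the four forming and breaking bonds in the imaginary mode.

That leaves the energy, and here a convention is needed: what follows is electronic energy at M06-2X/def2-TZVP on geometries from B3LYP-D3(BJ)/def2-SVP in the gas phase wherever nothing else is named, with each barrier counted from the complex of the two partners. The two ends of the path are joined by a reaction energy in electronic energy between the minima at the two ends of the path at M06-2X/def2-TZVP//B3LYP-D3(BJ)/def2-SVP in the gas phase that comes to -3.3 kcal/mol. For the height you asked about, the calculation arrives at a barrier in electronic energy above the complex of the two partners at M06-2X/def2-TZVP//B3LYP-D3(BJ)/def2-SVP in the gas phase that comes to 78.0 kcal/mol. Set against that value, the blind forecast of 62.0 kcal/mol for the barrier in electronic energy above the complex of the two partners at M06-2X/def2-TZVP//B3LYP-D3(BJ)/def2-SVP in the gas phase lies 16.0 kcal/mol under the calculated value.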